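Which bonds change in `CO[C@@]1(C)C[C@:7]2(C)[N:3]=[CH:2][C@H:4]1[N:8]=[N:1]2>>CO[C@@]1(C)C[C:7](C)=[N:3][CH:2]=[CH:4]1.[N:8]#[N:1]`, and what does the barrier of this step say for a next step of its class? The bonds to break are C7-N1 and N8-C4, and the new multiple bonds to make lie between atoms already joined. As drawn, from left to right, this step is a retro-Diels-Alder loss of dinitrogen from the bicyclic adduct of an azine and an alkene. The reactant has C7 and C4 as bridgeheads, linked by three bridges of two atoms each. One bridge is the C2-N3 double bond, with N3 on C7 and C2 on C4. The second is the N1-N8 double bond, with N1 on C7 and N8 on C4. The third runs from a methylene group on C7 to a carbon on C4 that bears a methoxy group and a methyl group. C7 carries a methyl group, while C4 and C2 carry one hydrogen each. N1 and N8 leave as dinitrogen, where N1-N8 rises to a triple bond. The other product is a six-membered ring. In it, C7-N3 rises to a double bond, C4-C2 rises to a double bond, and C2-N3 drops to a single bond. Both barriers are electronic energies in the gas phase, counted from the reactant at its lowest located minimum, on geometries from B3LYP-D3(BJ)/def2-SVP. This step's barrier is 6.8 kcal/mol at B3LYP-D3(BJ)/def2-SVP and 10.1 kcal/mol at ωB97M-V/def2-TZVP: it moves by +3.3 kcal/mol. The 376 steps of its class computed alike show +3.3 kcal/mol in the median for that change, eight of ten between +2.8 kcal/mol and +3.8 kcal/mol: this step lies inside that span. A next step of this class computed alike: its barrier at B3LYP-D3(BJ)/def2-SVP plus the class's median, give or take 0.5 kcal/mol, is what to expect at ωB97M-V/def2-TZVP: it held in eight of ten or more of these steps. Taken as it is, this step's barrier at B3LYP-D3(BJ)/def2-SVP misses the one at ωB97M-V/def2-TZVP by 3.3 kcal/mol; once the median is added the distance is 0.0 kcal/mol (the sum: 10.1 kcal/mol): within the allowance. This step is one of the 376 steps counted.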